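`COC(=O)[C:9](C#N)=[N+:1]=[N-:4].N#C[C:6]#[CH:5]`

The reacting carbon of the diazo compound, C9, carries two groups: a methyl ester and a cyano group. Next to C9 stands the central nitrogen N1, drawn with a formal positive charge, and next to N1 stands the terminal nitrogen N4, drawn with a formal negative charge. The alkyne has a cyano group on C6, and its other alkyne carbon, C5, carries a hydrogen. The reaction as drawn is `COC(=O)[C:9](C#N)=[N+:1]=[N-:4].N#C[C:6]#[CH:5]>>COC(=O)[C@@:9]1(C#N)[N:1]=[N:4][C:6](C#N)=[CH:5]1`.

Which atoms have to join? The product has C9 bonded to C5 and N4 bonded to C6. Two new bonds form, C9-C5 and N4-C6, so the diazo carbon joins the alkyne carbon with the hydrogen and the terminal nitrogen joins the alkyne carbon with the cyano group. The ring of the product, as drawn, has five atoms: C9, N1, N4, C6 and C5.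

What becomes of the bonds already there? C9-N1, drawn double in the diazo compound, drops to a single bond. C5-C6, drawn triple in the alkyne, drops to a double bond. N1-N4 is drawn double on both sides of the arrow. The formal charges on N1 and N4 are gone from the product as drawn.

What does the product look like around the new bonds? C9 now has four different neighbours: the ester carbon, the cyano carbon, N1 and C5. It is a stereocentre, and the ester and cyano groups both remain on it. C6 keeps its cyano group, and C5 keeps its hydrogen.

What lies between the two ends? Both new bonds belong to the same step, and at its saddle point the reacting atoms form a ring of five atoms. How high is the barrier of this step?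

Energies are electronic, at B3LYP-D3(BJ)/def2-SVP; the barrier is counted from the complex of the two partners; each number in a solvent rests on single points at the gas-phase geometries and is set against the gas phase; 0.5 kcal/mol or less counts as about the same. The calculation gives this step a barrier of 22.5 kcal/mol in the gas phase.

The conductor-like model leaves the barrier unchanged to the tenth of a kcal/mol in acetonitrile and raises it by 0.1 kcal/mol in toluene: both count as about the same as in the gas phase. SMD lowers the barrier by 0.4 kcal/mol in acetonitrile and lowers it by 0.2 kcal/mol in toluene: both count as about the same as in the gas phase. The conductor-like model and SMD lie within 0.5 kcal/mol of each other in the barrier, for each solvent.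

The charges are IAO charges. The labelled atoms are C9, N1 and N4 of the diazo unit and C5 and C6 of the alkyne; at them C9-C5 and N4-C6 form, C9-N1 drops to a single bond and C5-C6 drops to a double bond. The labelled atoms bear 0.15 e less charge, whatever its sign, at the transition state than at the reactant end of the path. Of every 100 steps computed alike whose labelled atoms bear over 0.10 e less charge, signs aside, at the transition state, acetonitrile in the conductor-like model lowers the barrier in 31, leaves it about the same in 36 and raises it in 33: this step is one of the 36 with about the same barrier; in SMD acetonitrile leaves this step's barrier about the same.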